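What becomes of the barrier of this step when one set of geometries goes through two kinds of calculation, and what do I allow for on the next step of its kind?

Start with the groups on the drawing, `C[NH:1][CH2:6][N:7](C)[CH:8]=O>>C[N:7]=[CH2:6].C[NH:1][CH:8]=O`: a methyl group and a hydrogen sit on N1, and a methyl group and a formyl group sit on N7. What changes in this step is this: a carbon-nitrogen bond forms, two carbon-nitrogen bonds break and a carbon-nitrogen single bond becomes a double bond; the class of this step holds steps that start from one molecule, taken from a public data set and computed anew, that share one pattern of such changes with it. For the class it counts which bonds change and which of them share an atom, nothing else in the molecule; no member has more than 10 non-hydrogen atoms.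

The reactant is one open-chain molecule. Its methylene carbon, C6, links the two nitrogens: N1 is an amine nitrogen, and N7 is the nitrogen of a formamide whose formyl carbon is C8, bearing the oxygen and one hydrogen. At the saddle point the reacting atoms form a ring of four atoms, N1, C6, N7 and C8. Two bonds are lost, N7-C8 and C6-N1. The step ends in two separate molecules. In one, the new bond N1-C8 forms a formamide, with N1 bearing its methyl group, its hydrogen and the formyl carbon. In the other, C6-N7 rises to a double bond, giving an imine with a methylene end at C6 and a methyl group on N7.

On geometries from B3LYP-D3(BJ)/def2-SVP throughout: electronic energies in the gas phase, with barriers from the minimum at the reactant end of the path. The barrier of this step: 61.0 kcal/mol at B3LYP-D3(BJ)/def2-SVP; 61.6 kcal/mol at ωB97M-V/def2-TZVP; the move, +0.6 kcal/mol. For that change the class's median is +0.1 kcal/mol over 162 steps computed alike; eight of ten lie between -2.4 kcal/mol and +4.5 kcal/mol; this step lies inside that span. In the median the class hardly moves, by +0.1 kcal/mol: what matters is the allowance; for a next step of this class computed alike, add the class's median to its barrier at B3LYP-D3(BJ)/def2-SVP and allow 4.4 kcal/mol either way for the barrier at ωB97M-V/def2-TZVP: the sum lay that near in eight of ten or more of the steps counted. With nothing added this step's barriers at B3LYP-D3(BJ)/def2-SVP and at ωB97M-V/def2-TZVP lie 0.6 kcal/mol apart; adding the median gives 61.1 kcal/mol and leaves 0.5 kcal/mol: within the allowance. This step is itself among the 162 steps counted.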